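`CN(C)C(=O)[C@H:1]1[CH2:2][C:3](=O)[N:8]1C`

The bonds to break are C2-C3 and C1-N8, and the bonds that rise to double bonds are C2-C1 and N8-C3, in the step `CN(C)C(=O)[C@H:1]1[CH2:2][C:3](=O)[N:8]1C>>CN(C)C(=O)[CH:1]=[CH2:2].C[N:8]=[C:3]=O`. The step drawn here, read from left to right, is a [2+2] cycloreversion of a beta-lactam to an alkene and an isocyanate.

The reactant `CN(C)C(=O)[C@H:1]1[CH2:2][C:3](=O)[N:8]1C` holds a four-membered ring of C1, C2, C3 and N8. Within that ring, C1 is joined to C2 and to N8, C2 is joined to C3, and C3 is joined to N8. N8 and C3 make up the amide link of the ring: C3 carries a carbonyl oxygen outside the ring, and N8 carries a methyl group. C1 is the one stereocentre of the molecule; it bears one hydrogen and a dimethylamide group, attached through the carbonyl carbon of that group. C2 is a methylene carbon with two hydrogens. The two bonds that break, C2-C3 and C1-N8, share no atom, and the same is true of the remaining ring bonds, C2-C1 and N8-C3. Loss of C2-C3 and C1-N8 divides the ring into two fragments of two atoms each: C1 with C2, and N8 with C3. The dimethylamide group, the methyl group on N8 and the oxygen on C3 stay attached as drawn, and no bond to hydrogen changes. The drawn stereocentre at C1 is absent from the products. In the alkene `[CH2:2]=[CH:1]C(=O)N(C)C`, C2-C1 is a double bond, with C2 a terminal methylene and C1 bearing one hydrogen and the dimethylamide group; in the isocyanate `C[N:8]=[C:3]=O`, N8-C3 is a double bond, with C3 bearing its oxygen and N8 its methyl group.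

Both barriers count from the reactant at its lowest located minimum, at B3LYP-D3(BJ)/def2-SVP in the gas phase, with geometries and harmonic frequencies of that level; in this class one molecule passes through the saddle point. Vibrations keep half a quantum each even at absolute zero: the zero-point energy; its change on the way to the saddle point goes into the barrier. 55.6 kcal/mol in electronic energy, 52.6 kcal/mol with zero-point energy: a correction of -3.0 kcal/mol. Four in five of 43 counted reactions of the class show a correction from -3.5 kcal/mol to -2.5 kcal/mol, median -3.3 kcal/mol. Among these reactions a correction of -3.3 kcal/mol brought the electronic barrier to the one with zero-point energy, within a margin of 0.8 kcal/mol, in at least four cases in five. 55.6 kcal/mol less 3.3 kcal/mol leaves 52.3 kcal/mol; computed: 52.6 kcal/mol; the gap, 0.3 kcal/mol, lies inside the margin.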